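The question is how high the barrier of the step `Br[c:2]1[cH:5][cH:6]o[cH:7]1.O=C1C=CC(=O)[CH:4]=[C:1]1Br>>O=C1C=CC(=O)[C@H:4]2[C@@H:7]3O[C@@H:6]([CH:5]=[C:2]3Br)[C@@:1]12Br` stands, and how that number depends on its starting point and its level of theory.

In the first molecule a bromine sits on C2, which is bonded to C5 and C7; C6 and C7 are the two carbons bonded to the ring oxygen. In the second molecule a bromine sits on C1, and C1 and C4 are joined by a double bond, each of them next to a carbonyl carbon of the six-membered ring. Two new bonds form, C6-C1 and C7-C4, and the reacting atoms make up a ring of six atoms at the endo transition state. C1-C4 drops to a single bond, C6-C5 drops to a single bond, C2-C7 drops to a single bond and C5-C2 rises to a double bond. The step drawn here, read from left to right, is a Diels-Alder reaction.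

The forecaster reasoned that the oxygen ring would be a reluctant diene because it would give up its aromatic stabilisation. It reasoned that the bromine on C2 would dampen that ring further. The forecaster judged that the two carbonyl groups would activate C1-C4 strongly. For the reaction energy the forecaster reasoned that the bridged product would have lost the same stabilisation. It argued that the dienophile ring should also give up one conjugated double bond.

What follows is electronic energy at ωB97M-V/def2-TZVP on geometries from B3LYP-D3(BJ)/def2-SVP in the gas phase, with each barrier counted from the separated molecules, wherever nothing else is named. The calculation gives a 15.5 kcal/mol barrier at ωB97M-V/def2-TZVP//B3LYP-D3(BJ)/def2-SVP in the gas phase, in electronic energy, above the separated molecules. As for the height of that climb, the blind forecast of 19.0 kcal/mol for the barrier in electronic energy above the separated molecules at ωB97M-V/def2-TZVP//B3LYP-D3(BJ)/def2-SVP in the gas phase proved 3.5 kcal/mol too high.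

A second starting point stands at the reactant end of the path, where the count arrives at a 23.6 kcal/mol barrier at ωB97M-V/def2-TZVP//B3LYP-D3(BJ)/def2-SVP in the gas phase, in electronic energy, above the complex of the two partners. Counted from the complex of the two partners the barrier in electronic energy at B3LYP-D3(BJ)/def2-SVP in the gas phase is 10.5 kcal/mol higher than counted from the separated molecules. One caution: in a basis of this size each partner borrows the other's basis functions once the two are close, which lowers the complex and the transition state by a few kcal/mol against the separated molecules (basis-set superposition).

The next question is what the method and the basis set do to the number.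

Keeping the structures of the saddle point and of the minima on both sides as B3LYP-D3(BJ)/def2-SVP gave them, the barrier in electronic energy above the separated molecules in the gas phase is 12.9 kcal/mol at B3LYP-D3(BJ)/def2-SVP, 25.8 kcal/mol at B3LYP/6-31G(d), 13.0 kcal/mol at M06-2X/6-31G(d), 16.7 kcal/mol at M06-2X/def2-TZVP and 15.5 kcal/mol at ωB97M-V/def2-TZVP. Taking the shifts one at a time, set against B3LYP-D3(BJ)/def2-SVP, B3LYP/6-31G(d)//B3LYP-D3(BJ)/def2-SVP raises the barrier, counted from the separated molecules, by 12.9 kcal/mol; both barriers are in electronic energy in the gas phase. In the second comparison, set against B3LYP-D3(BJ)/def2-SVP, M06-2X/6-31G(d)//B3LYP-D3(BJ)/def2-SVP moves the barrier, counted from the separated molecules, by 0.1 kcal/mol: the two values count as about the same; both barriers are in electronic energy in the gas phase. In the third, set against B3LYP-D3(BJ)/def2-SVP, M06-2X/def2-TZVP//B3LYP-D3(BJ)/def2-SVP raises the barrier, counted from the separated molecules, by 3.8 kcal/mol; both barriers are in electronic energy in the gas phase.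

The step ends with a reaction energy of -5.4 kcal/mol at ωB97M-V/def2-TZVP//B3LYP-D3(BJ)/def2-SVP in the gas phase, in electronic energy, between the minima at the two ends of the path. The same path shows a reaction energy of 1.8 kcal/mol at B3LYP-D3(BJ)/def2-SVP in the gas phase, in electronic energy, between the minima at the two ends of the path. The overall change comes to a reaction energy of -13.6 kcal/mol at ωB97M-V/def2-TZVP//B3LYP-D3(BJ)/def2-SVP in the gas phase, in electronic energy, between the separate, relaxed molecules of the two sides. The blind forecast of -12.0 kcal/mol for the reaction energy in electronic energy between the separate, relaxed molecules of the two sides at ωB97M-V/def2-TZVP//B3LYP-D3(BJ)/def2-SVP in the gas phase proved 1.6 kcal/mol too high, which counts as a hit.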